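In `C/[N:8]=[CH:5]/[CH:2]=[C:6](/c1cccc(F)c1)[CH3:9]>>C[NH:8]/[CH:5]=[CH:2]\[C:6](c1cccc(F)c1)=[CH2:9]`, the bond to be made is H9-N8 and the bond to be broken is H9-C9. The step drawn here, read from left to right, is a [1,5] sigmatropic shift of hydrogen from a methyl group, cis to the imine carbon and facing the lone pair of nitrogen, to the nitrogen of a 1-azadiene, giving a dienamine.

What is the reactant? It is an open-chain imine with no formal charge. N8 carries a methyl group and is double-bonded to C5. C5 and C2 each carry one hydrogen, and C2 is double-bonded to C6. C6 carries a phenyl ring with fluorine meta to the point of attachment, and it also carries C9, a second methyl group. H9 is one of the three hydrogens on C9, and N8 bears no hydrogen.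

Which other bonds along the chain change as drawn? C9-C6 rises to a double bond. C6-C2 drops to a single bond. C2-C5 rises to a double bond. C5-N8 drops to a single bond.

What does the product carry at the reacting atoms? N8 now bears the former H9, its methyl group and C5. C9 is a terminal methylene carbon with two hydrogens. Across the new double bond C2-C5, N8 and C6 stand cis as drawn.

Harmonic frequencies, geometries and energies all come from B3LYP-D3(BJ)/def2-SVP; an ideal gas, 1 atm, 298.15 K; both barriers are heights above the reactant at its lowest located minimum; throughout this class one molecule passes through the saddle point. A Gibbs free energy of activation adds to the electronic barrier the changes in zero-point energy, thermal enthalpy and, times minus the temperature, entropy. -2.1 kcal/mol: that is the correction of this step, whose barrier is 25.4 kcal/mol in electronic energy and 23.3 kcal/mol in free energy.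

The class is counted over 193 steps: their median correction is -1.8 kcal/mol, and four in five of them fall between -2.2 kcal/mol and -1.2 kcal/mol; the step told here lies inside that range. The rule to carry over: electronic barrier less 1.8 kcal/mol gives the barrier in free energy, within 0.6 kcal/mol for at least four in five counted steps. Tried on this step: 25.4 kcal/mol with 1.8 kcal/mol taken off comes to 23.6 kcal/mol; the calculation gives 23.3 kcal/mol: 0.3 kcal/mol off, inside the margin.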